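`c1ccc(C/[C:2](=[O+:8]/[O-:9])[CH2:3]c2ccccn2)nc1>>c1ccc(C/[C:2]([O:8][OH:9])=[CH:3]/c2ccccn2)nc1`

`CC(=O)OCC/[C:2]([CH2:3]COC(C)=O)=[O+:8]/[O-:9]>>CC(=O)OCC/[C:2](=[CH:3]/COC(C)=O)[O:8][OH:9]`

As drawn, from left to right, either reaction is a 1,4-shift of a hydrogen from the syn alkyl group of a carbonyl oxide to its end oxygen.

One thing separates the two drawings: the group on C3, which is repeated on the other arm of C2. In the 2-pyridyl member it is a pyridine ring, joined to C3 through the ring carbon next to the ring nitrogen. In the acetoxymethyl member it is a methylene carbon that carries the single-bonded oxygen of an acetate ester.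

Each starting molecule is a carbonyl oxide. C2 is double-bonded to O8, O8 bears the positive charge, and O9, at the end of the chain, bears the negative charge. C2 also holds two methylene carbons, and the changed group stands on both of them, so each molecule is symmetrical as drawn. C3 is the methylene carbon that reacts.

The bond changes are the same in both members. H3-O9 forms and H3-C3 breaks. C3-C2 rises to a double bond, and C2-O8 drops to a single bond. So the changed group sits directly on a reacting atom, the carbon that loses H3.

Each product is a neutral alkene with a hydroperoxide on C2, with O8 on C2 and the former H3 on O9. Both formal charges are gone. The changed group stays on C3, and the other arm stays on C2.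

One set of geometries, from B3LYP-D3(BJ)/def2-SVP, serves both levels; both members' barriers are counted from the reactant at its lowest located minimum; no lower barrier is named where the two lie within 1.0 kcal/mol; electronic energy and the gas phase apply to every barrier here.

The 2-pyridyl member comes to a barrier of 19.0 kcal/mol at B3LYP-D3(BJ)/def2-SVP, the acetoxymethyl member to one of 17.3 kcal/mol: the acetoxymethyl member has the lower barrier, by 1.7 kcal/mol.

At ωB97M-V/def2-TZVP the barrier is 20.2 kcal/mol for the 2-pyridyl member and 16.8 kcal/mol for the acetoxymethyl member; between the two lies a gap of 3.4 kcal/mol, the acetoxymethyl member being the lower.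

Going from B3LYP-D3(BJ)/def2-SVP to ωB97M-V/def2-TZVP, the barrier of the 2-pyridyl member moves by +1.2 kcal/mol, that of the acetoxymethyl member by -0.5 kcal/mol; the gap, the acetoxymethyl member's barrier less the 2-pyridyl member's, goes from -1.7 kcal/mol to -3.4 kcal/mol: a move of 1.7 kcal/mol.

Across 82 counted pairs of 38 reactions in this class, a gap moves by 0.7 kcal/mol in the median where a barrier moves by 0.4 kcal/mol (sizes alone), and by 1.2 kcal/mol or less in eight pairs of ten; counted over the 54 pairs whose gap is called at B3LYP-D3(BJ)/def2-SVP: the same order at ωB97M-V/def2-TZVP in 50, the other order in none, too close to call in 4; this pair is one of those counted.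

Where a further pair of the class comes in, the estimate of the gap at ωB97M-V/def2-TZVP is the gap at B3LYP-D3(BJ)/def2-SVP, to within 1.2 kcal/mol in eight cases of ten; a barrier's own median move, 0.4 kcal/mol, does not exceed a gap's 0.7 kcal/mol; these numbers are on the change of level alone, not on how true either level is.

With 1.7 kcal/mol, the move of this pair's gap lies beyond the allowance of 1.2 kcal/mol; the pair's order holds: the acetoxymethyl member has the lower barrier at B3LYP-D3(BJ)/def2-SVP and at ωB97M-V/def2-TZVP.

How often such an estimate holds was counted on some computed cases of the class; for further cases it may hold less often.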